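Before trusting any barrier, ask what the drawing alone tells. The reactant `C=[C:7](N[C:4](N)=[O:6])[CH:9]=O` carries, on C7, three things: a terminal methylene group through a double bond, the formyl carbon C9, and a nitrogen that leads on to C4. C4 is the carbonyl carbon of a urea unit, with an amino group, the bridging nitrogen and the doubly bonded O6 around it. The product `C=[C:7]1N[C:4]1(N)[O:6][CH:9]=O` holds a ring of three atoms, made of C7, the bridging nitrogen and C4, and the formyl group now hangs on O6 as a formate ester.

What has to happen to get from one drawing to the other? C4-C7 forms and closes the small ring. C9-O6 forms. C7-C9 breaks, so the formyl group leaves carbon for oxygen. C4-O6 drops to a single bond. At the saddle point the reacting atoms C4, O6, C9 and C7 form a ring of four atoms.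

A sceptic then wants to know what a quoted height means. From where is it counted, in which kind of energy, and on whose structures? The convention comes first: energies are given in electronic energy at B3LYP-D3(BJ)/def2-SVP in the gas phase, unless something else is named, and a barrier is counted from the minimum at the reactant end of the path.

How high is the saddle point, and what does the number become when other levels are put on the same set of structures? Here the calculation answers level by level: keeping the structures of the saddle point and of the minima on both sides as B3LYP-D3(BJ)/def2-SVP gave them, the barrier in electronic energy above the minimum at the reactant end of the path in the gas phase is 89.3 kcal/mol at B3LYP-D3(BJ)/def2-SVP, 89.2 kcal/mol at B3LYP/def2-SVP, 87.2 kcal/mol at M06-2X/def2-TZVP and 87.7 kcal/mol at ωB97M-V/def2-TZVP.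

What of the two ends of the path? The geometry's own level yields a reaction energy in electronic energy between the minima at the two ends of the path at B3LYP-D3(BJ)/def2-SVP in the gas phase that comes to 48.5 kcal/mol. With the dispersion term left out there is a reaction energy in electronic energy between the minima at the two ends of the path at B3LYP/def2-SVP//B3LYP-D3(BJ)/def2-SVP in the gas phase that comes to 48.1 kcal/mol. Next comes a reaction energy in electronic energy between the minima at the two ends of the path at M06-2X/def2-TZVP//B3LYP-D3(BJ)/def2-SVP in the gas phase that comes to 42.4 kcal/mol. The fourth entry is a reaction energy in electronic energy between the minima at the two ends of the path at ωB97M-V/def2-TZVP//B3LYP-D3(BJ)/def2-SVP in the gas phase that comes to 44.5 kcal/mol.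

Now the shifts of the barrier against the geometry's own level, taken in the same order. What does the dispersion term alone do? The computed answer is that at B3LYP-D3(BJ)/def2-SVP, in electronic energy, the D3(BJ) dispersion term moves the barrier, counted from the minimum at the reactant end of the path, by 0.1 kcal/mol, which counts as about the same. What does the next level do? On the same structures, going from B3LYP-D3(BJ)/def2-SVP to M06-2X/def2-TZVP//B3LYP-D3(BJ)/def2-SVP, in electronic energy in the gas phase, lowers the barrier, counted from the minimum at the reactant end of the path, by 2.1 kcal/mol. And for the remaining one, going from B3LYP-D3(BJ)/def2-SVP to ωB97M-V/def2-TZVP//B3LYP-D3(BJ)/def2-SVP, in electronic energy in the gas phase, lowers the barrier, counted from the minimum at the reactant end of the path, by 1.6 kcal/mol.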